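`O=[S:4]1(=O)[CH2:5][CH:3]=[CH:7][C@@H:6]1Cc1ccccc1`

Two bonds have to break in this step: C5-S4 and C6-S4. C5-C3 rises to a double bond, C7-C6 rises to a double bond, and C3-C7 drops to a single bond. What happens to the molecule as a whole? You start from the five-membered ring of `O=[S:4]1(=O)[CH2:5][CH:3]=[CH:7][C@@H:6]1Cc1ccccc1`, with S4 carrying its two oxygens and C6 carrying the benzyl group. You end with `O=S=O` and the open chain `[CH2:5]=[CH:3]/[CH:7]=[CH:6]/Cc1ccccc1`, and the benzyl group is still on C6.

The saddle point and the minima on both sides of it were optimised at B3LYP-D3(BJ)/def2-SVP, in the gas phase. Every other level you meet today is a single point on those structures. Two questions are open. How high is the barrier at each level, and what is the reaction energy? And how far does each barrier stand from the one at the geometry's own level?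

Let us fix the convention: what follows is electronic energy at B3LYP-D3(BJ)/def2-SVP in the gas phase wherever nothing else is named, with each barrier counted from the reactant at its lowest located minimum. How high is the barrier, then, at the geometry's own level? The calculation gives a 19.4 kcal/mol barrier in electronic energy above the reactant at its lowest located minimum at B3LYP-D3(BJ)/def2-SVP in the gas phase. Beside that barrier stands a reaction energy in electronic energy between the separate, relaxed molecules of the two sides at B3LYP-D3(BJ)/def2-SVP in the gas phase that comes to 9.1 kcal/mol.

Now take the two levels whose names begin like that one, one basis set after another. The first brings a 22.9 kcal/mol barrier in electronic energy above the reactant at its lowest located minimum at B3LYP-D3(BJ)/def2-TZVP//B3LYP-D3(BJ)/def2-SVP in the gas phase. With it you get a reaction energy in electronic energy between the separate, relaxed molecules of the two sides at B3LYP-D3(BJ)/def2-TZVP//B3LYP-D3(BJ)/def2-SVP in the gas phase that comes to 11.5 kcal/mol. What is the shift? In electronic energy in the gas phase, the change from B3LYP-D3(BJ)/def2-SVP to B3LYP-D3(BJ)/def2-TZVP//B3LYP-D3(BJ)/def2-SVP raises the barrier, counted from the reactant at its lowest located minimum, by 3.4 kcal/mol.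

The second brings a 21.3 kcal/mol barrier in electronic energy above the reactant at its lowest located minimum at B3LYP/6-31G(d)//B3LYP-D3(BJ)/def2-SVP in the gas phase. Its companion is a reaction energy in electronic energy between the separate, relaxed molecules of the two sides at B3LYP/6-31G(d)//B3LYP-D3(BJ)/def2-SVP in the gas phase that comes to 2.6 kcal/mol. And the shift? In electronic energy in the gas phase, the change from B3LYP-D3(BJ)/def2-SVP to B3LYP/6-31G(d)//B3LYP-D3(BJ)/def2-SVP raises the barrier, counted from the reactant at its lowest located minimum, by 1.9 kcal/mol.

Turn now to the levels with other names, and take them one at a time. You begin with a 29.7 kcal/mol barrier in electronic energy above the reactant at its lowest located minimum at M06-2X/def2-TZVP//B3LYP-D3(BJ)/def2-SVP in the gas phase. Alongside it you have a reaction energy in electronic energy between the separate, relaxed molecules of the two sides at M06-2X/def2-TZVP//B3LYP-D3(BJ)/def2-SVP in the gas phase that comes to 15.8 kcal/mol. In electronic energy in the gas phase, the change from B3LYP-D3(BJ)/def2-SVP to M06-2X/def2-TZVP//B3LYP-D3(BJ)/def2-SVP raises the barrier, counted from the reactant at its lowest located minimum, by 10.2 kcal/mol.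

Then comes a 30.1 kcal/mol barrier in electronic energy above the reactant at its lowest located minimum at PBE0-D3(BJ)/def2-TZVP//B3LYP-D3(BJ)/def2-SVP in the gas phase. The same calculation supplies a reaction energy in electronic energy between the separate, relaxed molecules of the two sides at PBE0-D3(BJ)/def2-TZVP//B3LYP-D3(BJ)/def2-SVP in the gas phase that comes to 23.1 kcal/mol. In electronic energy in the gas phase, the change from B3LYP-D3(BJ)/def2-SVP to PBE0-D3(BJ)/def2-TZVP//B3LYP-D3(BJ)/def2-SVP raises the barrier, counted from the reactant at its lowest located minimum, by 10.6 kcal/mol.

The list closes with a 31.4 kcal/mol barrier in electronic energy above the reactant at its lowest located minimum at ωB97X-D/def2-TZVP//B3LYP-D3(BJ)/def2-SVP in the gas phase. Write down next to it a reaction energy in electronic energy between the separate, relaxed molecules of the two sides at ωB97X-D/def2-TZVP//B3LYP-D3(BJ)/def2-SVP in the gas phase that comes to 15.3 kcal/mol. One shift remains for you to note: in electronic energy in the gas phase, the change from B3LYP-D3(BJ)/def2-SVP to ωB97X-D/def2-TZVP//B3LYP-D3(BJ)/def2-SVP raises the barrier, counted from the reactant at its lowest located minimum, by 12.0 kcal/mol.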